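Bonds to make in `C[C:5](C#N)=[N+:6]=[N-:4].Cl[C:7]#[CH:3]>>C[C@:5]1(C#N)[N:6]=[N:4][CH:3]=[C:7]1Cl`: C5-C7 and N4-C3. What gives way is bond order, at C5-N6 and C7-C3. The step drawn here, read from left to right, is a 1,3-dipolar cycloaddition of a diazo compound to an alkyne.

The diazo compound `C[C:5](C#N)=[N+:6]=[N-:4]` has a chain of three atoms: C5, N6 and N4. C5 carries a methyl group and a cyano group, alongside its double bond to N6. N6 has the formal positive charge, and N4, the terminal nitrogen, has the formal negative charge. The alkyne `[CH:3]#[C:7]Cl` is chloroacetylene: C7 bears the chlorine, C3 bears the hydrogen, and a triple bond joins them.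

The drawing fixes the pairing of the ends: C5 meets the chlorine-bearing C7, and N4 meets the hydrogen-bearing C3. C5-N6 drops to a single bond and C7-C3 drops to a double bond. N6-N4 is drawn as a double bond on both sides of the arrow. The methyl and cyano groups stand outside the reacting atoms. At the saddle point the reacting atoms C5, N6, N4, C3 and C7 form a ring of five atoms.

Product: `C[C@:5]1(C#N)[N:6]=[N:4][CH:3]=[C:7]1Cl`. What is new is a five-membered ring, closed by the bonds C5-C7 and N4-C3. C5 is now a saturated ring carbon with four different neighbours (methyl, cyano, N6 and C7), and the drawing gives one configuration at this stereocentre. The product is neutral at every atom.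

The geometries come from B3LYP-D3(BJ)/def2-SVP; the barriers, electronic energies in the gas phase, count from the separated molecules. The barrier of this step: 13.0 kcal/mol at B3LYP-D3(BJ)/def2-SVP; 15.5 kcal/mol at B3LYP-D3(BJ)/def2-TZVP; the move, +2.5 kcal/mol. Among the 226 steps of its class computed alike the median move is +2.8 kcal/mol; between +1.8 kcal/mol and +4.6 kcal/mol lie eight of ten: this step lies inside that span. In eight of ten or more of these steps the class's median, added to the barrier at B3LYP-D3(BJ)/def2-SVP, gave the barrier at B3LYP-D3(BJ)/def2-TZVP to within 1.8 kcal/mol: on a next step of the class computed alike allow for that much. This step's own sum, 15.8 kcal/mol, misses its barrier at B3LYP-D3(BJ)/def2-TZVP by 0.3 kcal/mol: within the allowance.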